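On seeing the two structures, the forecaster thought of a ring-forming addition in which a five-membered diene closes onto a double bond. To fix the names: partner A is `C[C:4]1=[CH:1]C[CH:6]=[CH:5]1`, which bears C1, C4, C5 and C6, and partner B is `N#C/[CH:3]=[CH:8]/C#N`, which bears C3 and C8. As drawn, C1 and C6 are the two ends of the diene unit in partner A, C4 bears the methyl group, and C3 and C8 are the two alkene carbons of partner B, each with a cyano group. C1-C3 forms and C6-C8 forms, and the reacting atoms make a ring of six atoms at the transition state.

The forecaster reasoned that the ring of partner A already locks the diene into the shape needed for reaction. It reasoned that the two cyano groups should leave the double bond of partner B hungry for electrons, so a low barrier was expected for this kind of addition. The forecaster argued that some cost should remain, since both molecules would have to bend out of their resting shapes.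

On the bond lengths, the forecaster reasoned that the methyl group on C4 should push electron density toward the diene end remote from it (probably a mistake, since a methyl group there normally enriches the adjacent end, C1), so the bond at C6 would be the more advanced of the two. It thought that the lopsidedness should be mild, since partner B looks the same from both ends. C6-C8 was therefore expected to be the shorter contact and C1-C3 the longer one.

On the position of the saddle point, the forecaster argued that a reactive pair like this should reach its transition state before the midpoint of bond making. It pictured partial bonds that would still be long compared with finished single bonds, and it pictured the diene double bonds as only partly shifted.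

Now to the geometry of the optimised saddle point, starting on the methyl side of the diene. There the structure has C1-C3 at 2.20 Å at the transition state. For that contact, the forecast of 2.30 Å for C1-C3 came out 0.10 Å too long, which counts as a hit. On the other side of the ring the calculation finds C6-C8 at 2.24 Å. The forecast of 2.20 Å for C6-C8 came out 0.04 Å too short, which counts as a hit.

The next question is how much bonding these distances carry. A word on terms: by bond order is meant the Wiberg bond order in the IAO basis, by charge the IAO charge, at B3LYP-D3(BJ)/def2-SVP. Counted that way, the bond order of C1-C3 at the transition state, 0.38, and that of C6-C8, 0.35, are about the same. Along the reaction coordinate, along the path C1-C3 and C6-C8 change together, and the path has a single stage. The motion across the saddle point belongs to a single imaginary frequency of 421i cm-1. Measured against the whole change, the two forming bonds have made 38% of their change in bond order on average at the transition state. As to where the saddle point lies, the blind forecast that the transition state would be early holds: the saddle point is early.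

What remains is the height of the climb. The convention for the energies: what follows is electronic energy at M06-2X/def2-TZVP on geometries from B3LYP-D3(BJ)/def2-SVP in the gas phase wherever nothing else is named, with each barrier counted from the separated molecules. The price of bending can be split between the two molecules, and the 17.2 kcal/mol of electronic energy to distort partner A, the 11.9 kcal/mol of electronic energy to distort partner B and the electronic interaction energy of -24.4 kcal/mol between them add up to the barrier of 4.7 kcal/mol in electronic energy above the separated molecules at B3LYP-D3(BJ)/def2-SVP in the gas phase. The pull between them goes with the frontier orbitals, where the computed levels leave a gap of 2.6 eV from the HOMO of partner A to the LUMO of partner B at B3LYP-D3(BJ)/def2-SVP. The finished bicyclic product `CC1=C[C@@H]2C[C@H]1[C@@H](C#N)[C@@H]2C#N` comes with a -31.8 kcal/mol reaction energy in electronic energy between the separate, relaxed molecules of the two sides at M06-2X/def2-TZVP//B3LYP-D3(BJ)/def2-SVP in the gas phase. The choice of functional also matters for the climb: keeping the structures of the saddle point and of the minima on both sides as B3LYP-D3(BJ)/def2-SVP gave them, the barrier in electronic energy above the separated molecules in the gas phase is 4.7 kcal/mol at B3LYP-D3(BJ)/def2-SVP, 6.5 kcal/mol at M06-2X/6-311+G(d,p), 1.7 kcal/mol at PBE0-D3(BJ)/def2-SVP, 8.0 kcal/mol at ωB97X-D/def2-SVP and 8.8 kcal/mol at M06-2X/def2-TZVP. Against the final value of that series, the blind forecast of 11.0 kcal/mol for the barrier in electronic energy above the separated molecules at M06-2X/def2-TZVP//B3LYP-D3(BJ)/def2-SVP in the gas phase came out 2.2 kcal/mol too high.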